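`C[c:9]1[c:5](C)[nH][c:4](=O)[nH:10]1>>[H]/[N:10]=[C:9](\C)[C:5]1(C)N[C:4]1=O` is the first reaction and `C[c:6]1[n:1][n:11](C)c[cH:2]1>>C[C@@H:6]1[N-:1][N:11](C)C=[C+:2]1` is the second reaction. Ring contraction of a dimethyl imidazolone to an aziridinone set against a carbon-to-carbon hydrogen shift in a dimethylpyrazole: how close do the two barriers lie in electronic energy, and which of them is the higher in free energy?

Notes to self, starting with the ring contraction. The starting molecule `C[c:9]1[c:5](C)[nH][c:4](=O)[nH:10]1` is an imidazolone, a five-membered ring of three carbons and two nitrogens. Going round the ring: C9, C5, an unlabelled nitrogen, C4, N10, and back to C9. C4 is the carbonyl carbon and is bonded to both nitrogens. Each nitrogen bears one hydrogen. C9 and C5 each bear a methyl group and are joined by the carbon-carbon double bond of the ring.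

What changes: C4-C5 forms and N10-C4 breaks. The carbonyl carbon C4 lets go of N10 and attaches to C5, and it keeps its bond to the unlabelled nitrogen. N10-C9 rises to a double bond and C9-C5 drops to a single bond. C4, C5, C9 and N10 make up the ring of four atoms at the saddle point. The product `[H]/[N:10]=[C:9](\C)[C:5]1(C)N[C:4]1=O` has a three-membered ring of C5, the unlabelled nitrogen and C4, with the carbonyl oxygen still on C4: an aziridinone. C5 now has four single bonds, to its methyl group, to the ring nitrogen, to C4 and to C9. Outside the three-membered ring there is an imine: C9 carries its methyl group and a double bond to N10, and N10 keeps its hydrogen. New at the end are the three-membered ring and the open-chain imine; the five-membered ring is gone. Every hydrogen stays on the atom it started on.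

Now the hydrogen shift. `C[c:6]1[n:1][n:11](C)c[cH:2]1` is a pyrazole, again a five-membered ring of three carbons and two nitrogens. Going round: C6, N1, N11, an unlabelled carbon, C2, and back to C6. Here the two nitrogens are direct neighbours. C6 bears a methyl group, N11 bears the other methyl group, and N1 has no substituent. The unlabelled carbon and C2 each bear one hydrogen; the one on C2 is H2. There is no oxygen and no nitrogen-hydrogen bond in this molecule.

What changes: C2-H2 breaks and C6-H2 forms, so H2 moves from C2 to the neighbouring ring carbon C6. C6-N1 drops to a single bond. The product `C[C@@H:6]1[N-:1][N:11](C)C=[C+:2]1` keeps the five-membered ring. C6 now has four single bonds, to its methyl group, to the former H2, to N1 and to C2, and it is drawn as a stereocentre. N1 is drawn with a negative formal charge. C2 is drawn with a positive formal charge, bears no hydrogen, and has a double bond to the unlabelled carbon. New at the end are the saturated ring carbon and the pair of formal charges.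

Alike, read off the drawings: both start from a five-membered ring with two nitrogens and two methyl groups. Different in many ways: the first reaction has a carbonyl group and the second has none; in the first reaction the skeleton of carbon and nitrogen is rebuilt and the starting ring opens, in the second reaction the skeleton stays and a hydrogen changes place; the product of the first reaction is drawn without charges, that of the second reaction with two.

Reading the changing bonds off both drawings, in the second reaction a hydrogen is among the atoms whose bonds form or break, in the first reaction none is; both start from one molecule and end as one.

The level is ωB97M-V/def2-TZVP on geometries from B3LYP-D3(BJ)/def2-SVP in the gas phase throughout; each barrier is counted from the minimum at the reactant end of the path. Temperature 298.15 K; zero-point and thermal terms from a frequency calculation at B3LYP-D3(BJ)/def2-SVP. For the first reaction, in kcal/mol: 84.7 in electronic energy, 81.2 with zero-point energy, 81.6 as an enthalpy, 79.7 as a free energy (harmonic, 1 atm), 80.1 as a free energy (low modes after Grimme, 1 M). The second reaction's barrier in kcal/mol: electronic energy 84.0; with zero-point energy 81.3; enthalpy 81.0; free energy (harmonic, 1 atm) 82.2; free energy (low modes after Grimme, 1 M) 81.7. Moving the standard state from 1 atm to 1 M leaves both free-energy barriers as they are: in each reaction one species goes in and one saddle point comes out. What is left of the last step once the standard state is set aside, +0.4 in the first reaction and -0.5 kcal/mol in the second, is the low modes' treatment after Grimme.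

For the ring contraction of the imidazolone, the first reaction's zero-point step, -3.5 kcal/mol, lies below the first tenth of the 2,894 reactions from one molecule with no hydrogen among the atoms whose bonds form or break, whose changing bonds close a ring of four: median -1.9, first and last tenth -3.3 and -0.8 kcal/mol. Turning to the pyrazole, where H2 goes from C2 to C6, among the 830 reactions from one molecule, where a hydrogen goes from carbon to carbon, the zero-point step has a median of -3.7 and its first and last tenth at -5.2 and -2.7 kcal/mol: the second reaction's, -2.7 kcal/mol, lies just at the last of these two tenths. Side by side, ring contraction and hydrogen shift: adding zero-point energy moves the first reaction's barrier by -3.5 and the second reaction's by -2.7 kcal/mol: the first reaction's step is the lower by 0.8 kcal/mol. Counting bonds to hydrogen off the drawings gives eight in the imidazolone (six in the methyl groups, two on nitrogen) and eight in the pyrazole (six in the methyl groups, two on ring carbons). In the pyrazole C2-H2 breaks and C6-H2 forms; above 2,500 cm-1 the first reaction has eight modes in the reactant and eight at the saddle point, the second eight and seven; in both the first count equals the number of bonds to hydrogen atoms. For the ring contraction and the hydrogen shift in turn, of the two zero-point steps the modes above 2,500 cm-1 give -0.7 in the first reaction and -4.5 kcal/mol in the second, 3.8 kcal/mol apart, the lower in the second reaction; all other modes together give -2.8 in the first and +1.8 kcal/mol in the second. Pairing a hydrogen shift with a rearrangement of carbon and nitrogen atoms, against the run of pairs of this kind, of which 79 in 100 show it, the reaction with a hydrogen among the atoms whose bonds form or break does not have the lower zero-point step. Now the imidazolone against the pyrazole: in electronic energy the two barriers lie within 1.0 kcal/mol of each other; in free energy (low modes after Grimme, 1 M) the second reaction's is the higher by 1.6 kcal/mol.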